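We start from the reactant side as drawn, `C/C=[C:8](\[O:6]C)[CH:1]=[CH2:2]`: a conjugated diene with a vinyl group at one end, a methyl group at the other end, and a methoxy group on an inner carbon. The product side is `CC=[C:8]=[CH:1][CH2:2][O:6]C`, an allene next to a methylene group that now carries the methoxy oxygen. C2-O6 forms and O6-C8 breaks, and the reacting atoms make a ring of four at the transition state.

In the order reactant end of the path, transition state, product end, the bonds that change have these Wiberg orders (IAO basis, at B3LYP-D3(BJ)/def2-SVP): C2-O6 0.00, 0.46, 0.99; O6-C8 0.99, 0.41, 0.00; C2-C1 1.88, 1.39, 0.99; C1-C8 1.09, 1.43, 1.93.

Over the bonds that form or break (C2-O6 and O6-C8), and not over those that only change their order, the synchronicity at the transition state comes to 0.88; at 1 all of them would have gone through the same share of their change in bond order.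

Atom by atom, the IAO charge, at B3LYP-D3(BJ)/def2-SVP, in e at the reactant end of the path, the transition state, the product end: C2 -0.29, -0.08, -0.02; C1 -0.15, -0.28, -0.20; C8 0.18, 0.17, 0.00; O6 -0.37, -0.46, -0.38.

C1 is the inner carbon of the vinyl group, the one that sits between the terminal methylene and the carbon bearing the methoxy group; in the calculation, among the labelled atoms C1 has become more negative by 0.13 e on the way to the transition state, more than any other. C2 is that terminal methylene carbon, the place where the methoxy oxygen arrives, and here the computed picture is that on the way to the transition state C2 has become more positive by 0.21 e: the largest such shift among the labelled atoms.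

About half of the shift in charge on the labelled atoms is done by the transition state.

Both C1 and C2 are ends of two changing bonds. The Wiberg orders of an atom's own changing bonds, summed at the reactant end of the path, then at the transition state, then at the product end: C1 (C2-C1 and C1-C8): 2.97, 2.82, 2.92, with its lowest value at the transition state; C2 (C2-O6 and C2-C1): 1.88, 1.85, 1.98, with a value at the transition state that is neither its lowest nor its highest by as much as 0.10.

For the passage of the methoxy group from C8 to C2 through this ring of four atoms, the calculation gives a barrier of 82.5 kcal/mol in electronic energy above the minimum at the reactant end of the path at ωB97M-V/def2-TZVP//B3LYP-D3(BJ)/def2-SVP in the gas phase.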